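The forecaster in this case could see the structures, the list of bonds that change, the level of theory and the medium. It could see no number from the calculation: no energy, no length, no bond order.

The step as drawn is `C[CH:9](O)[NH:1][CH:7](O)[CH2:4]C>>C/[C:9](O)=[NH+:1]\[CH-:7]O.C[CH3:4]`. In the reactant `C[CH2:4][CH:7](O)[NH:1][CH:9](C)O`, N1 links two carbons, and each of these carries a hydroxyl group. C9 also bears a methyl group and H9, while C7 bears the ethyl group through its methylene carbon C4. The products are ethane `C[CH3:4]` and `C/[C:9](O)=[NH+:1]\[CH-:7]O`, the latter with a formal positive charge on N1 and a formal negative charge on C7. Reading the two sides against each other, C7-C4 breaks, C9-H9 breaks, C4-H9 forms, and C9-N1 rises to a double bond.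

The forecaster pictured one concerted fragmentation in which H9 would cross from C9 to C4 while C7-C4 broke. It reasoned that cleaving an unactivated carbon-carbon bond would be expensive. It judged that H9 would also be costly to remove, because C9 was not acidic in the usual sense. The forecaster thought that the hydroxyl groups on C9 and C7 would help only a little. It reasoned that a separated charge pair would lie far above the neutral reactant. The cyclic path of the hydrogen should also force a bent arrangement of carbon, hydrogen and carbon. From these costs the forecaster reasoned toward one figure for the barrier. The forecaster expected the step to be endothermic, and it reasoned that the charge separation would develop only when the carbon-carbon bond was nearly gone. It concluded that the transition state should resemble the products. The forecaster expected C7-C4 to be stretched there and C4-H9 to be already short.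

For the energies that follow, barriers are counted from the minimum at the reactant end of the path; unless something else is named they are given in electronic energy, in the gas phase, at M06-2X/def2-TZVP//B3LYP-D3(BJ)/def2-SVP. Across the whole step the calculation finds a reaction energy in electronic energy between the minima at the two ends of the path at M06-2X/def2-TZVP//B3LYP-D3(BJ)/def2-SVP in the gas phase that comes to 56.6 kcal/mol. For the climb itself it gives an 88.0 kcal/mol barrier in electronic energy above the minimum at the reactant end of the path at M06-2X/def2-TZVP//B3LYP-D3(BJ)/def2-SVP in the gas phase. The blind forecast of 72.0 kcal/mol for the barrier in electronic energy above the minimum at the reactant end of the path at M06-2X/def2-TZVP//B3LYP-D3(BJ)/def2-SVP in the gas phase lies 16.0 kcal/mol under the calculated value.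

The geometry comes next. The breaking carbon-carbon bond starts out as C7-C4 measuring 1.55 Å at the reactant end of the path and continues to C7-C4 measuring 2.68 Å at the transition state. The forecast of 2.15 Å for C7-C4 is 0.53 Å shorter than the calculated value. The migrating hydrogen begins on its old carbon with C9-H9 measuring 1.11 Å at the reactant end of the path and then shows C9-H9 measuring 1.35 Å at the transition state. Its new bond comes out as C4-H9 measuring 1.10 Å at the product end of the path, set against C4-H9 measuring 1.46 Å at the transition state. The forecast of 1.40 Å for C4-H9 is 0.06 Å shorter than the calculated value and counts as a hit.

For the electronic description, charges are IAO charges and bond orders are Wiberg bond orders in the IAO basis, at B3LYP-D3(BJ)/def2-SVP. The charges open with C4 with a charge of -0.26 e at the reactant end of the path and C7 with a charge of 0.19 e. Next come C4 with a charge of -0.46 e at the transition state and C7 with a charge of 0.12 e. The bonds in the optimised structure appear as C4-H9 with a bond order of 0.44, C7-C4 with a bond order of 0.29 and C9-H9 with a bond order of 0.49, and the computed structure also has C9-N1 with a bond order of 1.02. C7-C4 has covered 70% of the way to its product bond order, and C4-H9 has covered 46% of the way to its product bond order. In the same structure, C9-H9 has covered 46% of the way to its product bond order. At the transition state, C9-H9 is less advanced than C7-C4, and the bond order of C9-H9 at the transition state, 0.49, is larger than that of C7-C4, 0.29. Along the path C9-H9 and C4-H9 change together. The path runs in one stage, with a synchronicity of 0.85 at the transition state. On average the three forming and breaking bonds stand at 54% of their change in bond order at the transition state. Turning to the look of the transition state: the blind forecast that the transition state would be late does not hold: the saddle point is central.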